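Notes to self, ring closure, reading the structures in `Brc1ccc([C:7]#[N+:5][N-:9][C:3](c2ccccc2)=[O:1])cc1>>Brc1ccc(-[c:7]2[o:1][c:3](-c3ccccc3)[n:9][n:5]2)cc1`. C7 carries the para-bromophenyl ring and is triple-bonded to N5, which bears the formal positive charge. N9 sits next to it with the formal negative charge and is bonded to C3. C3 is a carbonyl carbon: it holds O1 by a double bond and also carries the plain phenyl ring. Walk from O1 through C3, N9 and N5 to C7 and there are five atoms, so joining the two ends gives a five-membered ring.

The step drawn here, read from left to right, is a ring closure of an N-acyl nitrile imine to a 1,3,4-oxadiazole.

The new bond is C7-O1. In the drawing C3-O1 drops to a single bond, and N9-C3 rises to a double bond. C7-N5 is triple on the left and double on the right. Both aryl groups stay where they are, on C7 and on C3.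

The saddle point and the minima on both sides were optimised at B3LYP-D3(BJ)/def2-SVP, and every other level here is a single point on those geometries. What is open: how high is the saddle point for closing C7-O1, and how far does that number differ from level to level? What does the whole step come to at each level?

Unless something else is named, an energy here is an electronic energy at B3LYP-D3(BJ)/def2-SVP in the gas phase, and a barrier is counted from the reactant at its lowest located minimum.

Shifts come first. The two levels to start with share one basis set, a different one from the geometry's own. For the one with the plain functional name, in electronic energy in the gas phase, the change from B3LYP-D3(BJ)/def2-SVP to B3LYP/6-31G(d)//B3LYP-D3(BJ)/def2-SVP moves the barrier, counted from the reactant at its lowest located minimum, by 0.7 kcal/mol, which counts as about the same. For its partner on that basis set, in electronic energy in the gas phase, the change from B3LYP-D3(BJ)/def2-SVP to B3LYP-D3(BJ)/6-31G(d)//B3LYP-D3(BJ)/def2-SVP lowers the barrier, counted from the reactant at its lowest located minimum, by 1.9 kcal/mol. Now a change of functional and basis set at once: in electronic energy in the gas phase, the change from B3LYP-D3(BJ)/def2-SVP to PBE0-D3(BJ)/def2-TZVP//B3LYP-D3(BJ)/def2-SVP moves the barrier, counted from the reactant at its lowest located minimum, by 0.0 kcal/mol, which counts as about the same. The remaining two levels share one functional and differ in basis set. With the basis set of the geometry's own level, in electronic energy in the gas phase, the change from B3LYP-D3(BJ)/def2-SVP to ωB97X-D/def2-SVP//B3LYP-D3(BJ)/def2-SVP moves the barrier, counted from the reactant at its lowest located minimum, by 0.6 kcal/mol, which counts as about the same. With the triple-zeta basis set, in electronic energy in the gas phase, the change from B3LYP-D3(BJ)/def2-SVP to ωB97X-D/def2-TZVP//B3LYP-D3(BJ)/def2-SVP moves the barrier, counted from the reactant at its lowest located minimum, by 0.4 kcal/mol, which counts as about the same.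

That leaves the barriers themselves, in the same order, with the geometry's own level at the head. With the saddle point and the minima on both sides kept as optimised at B3LYP-D3(BJ)/def2-SVP, the barrier in electronic energy above the reactant at its lowest located minimum in the gas phase comes to 6.3 kcal/mol at B3LYP-D3(BJ)/def2-SVP, 5.6 kcal/mol at B3LYP/6-31G(d), 4.4 kcal/mol at B3LYP-D3(BJ)/6-31G(d), 6.3 kcal/mol at PBE0-D3(BJ)/def2-TZVP, 6.9 kcal/mol at ωB97X-D/def2-SVP and 6.7 kcal/mol at ωB97X-D/def2-TZVP.

Now the reaction energies, from the open chain to the ring, in the same order. The calculation puts the ring closure at a -32.7 kcal/mol reaction energy in electronic energy between the separate, relaxed molecules of the two sides at B3LYP-D3(BJ)/def2-SVP in the gas phase. The next two levels give a -35.3 kcal/mol reaction energy in electronic energy between the separate, relaxed molecules of the two sides at B3LYP/6-31G(d)//B3LYP-D3(BJ)/def2-SVP in the gas phase and a -36.3 kcal/mol reaction energy in electronic energy between the separate, relaxed molecules of the two sides at B3LYP-D3(BJ)/6-31G(d)//B3LYP-D3(BJ)/def2-SVP in the gas phase. Then comes a -37.8 kcal/mol reaction energy in electronic energy between the separate, relaxed molecules of the two sides at PBE0-D3(BJ)/def2-TZVP//B3LYP-D3(BJ)/def2-SVP in the gas phase. The remaining pair gives a -38.5 kcal/mol reaction energy in electronic energy between the separate, relaxed molecules of the two sides at ωB97X-D/def2-SVP//B3LYP-D3(BJ)/def2-SVP in the gas phase and a -38.2 kcal/mol reaction energy in electronic energy between the separate, relaxed molecules of the two sides at ωB97X-D/def2-TZVP//B3LYP-D3(BJ)/def2-SVP in the gas phase.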